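Start with the groups around the reacting atoms in `C/[N:2]=[C:8](C(F)(F)F)/[CH:5]=[CH:3]\[O:9][Si:1](C)(C)C>>C[N:2](/[C:8](C(F)(F)F)=[CH:5]\[CH:3]=[O:9])[Si:1](C)(C)C`. What do you see on the left? O9 carries a trimethylsilyl group, N2 carries a methyl group, and C8, next to N2, carries a trifluoromethyl group, while C3 and C5 each bear a single hydrogen. The step drawn here, read from left to right, is a 1,5-shift of a silyl group from oxygen to nitrogen. Now trace the path of that shift with me. Where does the silicon start, and where does it end up? Go from O9 to C3, on to C5, on to C8 and then to N2: you have touched five atoms, and the two ends of that chain are O9 and N2. In the reactant, C3 and C5 are joined by a double bond, N2 and C8 are joined by another, and a single bond links C5 to C8. Which bonds change? At the two ends of the chain, N2-Si1 forms and O9-Si1 breaks. And the four bonds of the chain itself? C8-C5 rises to a double bond, and C3-O9 rises to a double bond. N2-C8 drops to a single bond, and C5-C3 drops to a single bond. The three methyl groups on silicon, the methyl group on N2 and the trifluoromethyl group on C8 stay in place as drawn. What is new on the right? N2 now bears the trimethylsilyl group beside its methyl group, and C3 with O9 is now an aldehyde group at the end of the chain. Neither structure carries a formal charge, and you can check that both hold the same atoms. Electronic energies in the gas phase, barriers from the reactant at its lowest located minimum; both levels on geometries from B3LYP-D3(BJ)/def2-SVP. This step's barrier reads 12.4 kcal/mol at M06-2X/def2-TZVP and 11.2 kcal/mol at ωB97M-V/def2-TZVP, a move by -1.2 kcal/mol. The class's own record, 49 steps computed alike: a median move of -1.2 kcal/mol, eight of ten from -1.9 kcal/mol to -0.6 kcal/mol: this step lies inside that span. The barrier at M06-2X/def2-TZVP with the class's median added came within 0.7 kcal/mol of the barrier at ωB97M-V/def2-TZVP in eight of ten or more of these steps: allow for as much on a next step of the class. For this step too the sum came within the allowance: 11.2 kcal/mol, 0.0 kcal/mol from its barrier at ωB97M-V/def2-TZVP; without the median added the miss is 1.2 kcal/mol; this step is one of the 49 steps counted.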